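What comes to mind on seeing `Clc1ccc([C:9]#[N+:5][S-:8])cc1.C[C:3](C)=[CH2:7]>>C[C:3]1(C)[S:8][N:5]=[C:9](c2ccc(Cl)cc2)[CH2:7]1`? The forecaster pictured a linear chain of carbon, nitrogen and sulfur adding across a carbon-carbon double bond to close a five-membered ring.

As drawn, from left to right, this step is a 1,3-dipolar cycloaddition of a nitrile sulfide to an alkene. Partner A is `[S-:8][N+:5]#[C:9]c1ccc(Cl)cc1`, which bears N5, S8 and C9, and partner B is `[CH2:7]=[C:3](C)C`, which bears C3 and C7. The drawn structures fix which atoms must meet: C9, which carries the chlorophenyl group, joins the methylene end C7, and S8 joins C3, which carries the two methyl groups. Two bonds form, C9-C7 and S8-C3, and everything else has to be asked.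

How long should each of these bonds be at the saddle point? The forecaster reasoned that large and soft sulfur should tolerate the dimethylated carbon C3 and bond to it late. It reasoned that C9 should engage the exposed methylene end C7 first. The forecaster expected C9-C7 to be fairly short and S8-C3 to stay long.

And how hard should the climb be? The forecaster judged partner A highly reactive, with low-lying frontier orbitals. It reasoned that the methyl groups should raise the filled orbital of partner B. It reasoned that the chlorophenyl group should keep the empty orbital of partner A low. The forecaster inferred a figure for the barrier from these points. It expected a transition state early on the path, with both new bonds still long against their final values.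

Each of these claims needs its own test, and the first question is whether one saddle point connects the two sides. The calculation locates a structure with a single imaginary frequency of 340i cm-1, and along the path the bonds change in one stage.

Now the lengths. The optimised structure has C9-C7 at 2.23 Å at the transition state; the forecast of 2.20 Å for C9-C7 was 0.03 Å too short, which counts as a hit. On the sulfur side, the saddle point has S8-C3 at 2.87 Å. The forecast of 2.60 Å for S8-C3 was 0.27 Å too short. For scale, the closed ring has C9-C7 at 1.52 Å at the product end of the path and S8-C3 at 1.88 Å.

A length alone leaves open how far a bond has come, and for that a measure of bonding is needed: the bond orders are of Wiberg's kind, in the IAO basis and the charges are IAO charges, at B3LYP-D3(BJ)/def2-SVP. The saddle point carries a C9-C7 bond order of 0.29 at the transition state and an S8-C3 bond order of 0.20. Beside them stand a C9-N5 bond order of 2.11 and a C7-C3 bond order of 1.62. C9-C7 has made 29% of its change in bond order, and S8-C3 has made 22% of its change in bond order. On average the two forming bonds stand at 26% of their change in bond order. The blind forecast that the transition state would be early holds: this is an early transition state.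

What about the frontier orbitals themselves? The calculation places the HOMO of partner B at -6.7 eV at B3LYP-D3(BJ)/def2-SVP and the LUMO of partner A at -2.1 eV at B3LYP-D3(BJ)/def2-SVP. The gap from the HOMO of partner A to the LUMO of partner B at B3LYP-D3(BJ)/def2-SVP, 6.3 eV, is larger than the gap from the HOMO of partner B to the LUMO of partner A at B3LYP-D3(BJ)/def2-SVP, 4.6 eV.

Energies remain, and they need a convention. The level is ωB97M-V/def2-TZVP//B3LYP-D3(BJ)/def2-SVP in the gas phase and the energies are given in electronic energy, unless something else is named; a barrier is counted from the separated molecules. Between the two ends of the path lies a reaction energy in electronic energy between the separate, relaxed molecules of the two sides at ωB97M-V/def2-TZVP//B3LYP-D3(BJ)/def2-SVP in the gas phase that comes to -51.9 kcal/mol.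

What does it cost to bring the partners into the shape of the saddle point, and what is paid back? The 14.5 kcal/mol of electronic energy to distort partner A, the 6.4 kcal/mol of electronic energy to distort partner B and the electronic interaction energy of -14.9 kcal/mol between them add up to the barrier of 6.0 kcal/mol in electronic energy above the separated molecules at B3LYP-D3(BJ)/def2-SVP in the gas phase.

How much does the height of the barrier depend on the method? On the geometries optimised at B3LYP-D3(BJ)/def2-SVP, the saddle point's and those of the minima on both sides, the barrier in electronic energy above the separated molecules in the gas phase comes to 6.0 kcal/mol at B3LYP-D3(BJ)/def2-SVP, 15.0 kcal/mol at B3LYP/6-31G(d), 7.9 kcal/mol at PBE0-D3(BJ)/def2-TZVP, 9.8 kcal/mol at ωB97X-D/def2-SVP and 11.0 kcal/mol at ωB97M-V/def2-TZVP. The blind forecast of 12.0 kcal/mol for the barrier in electronic energy above the separated molecules at ωB97M-V/def2-TZVP//B3LYP-D3(BJ)/def2-SVP in the gas phase was 1.0 kcal/mol too high, which counts as a hit.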